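Notes on one change, read from the drawings. The hydrogen member is `C[N+:4](=[CH2:2])[CH2-:3].C[C:9](CO)=[CH2:7]>>C[N:4]1[CH2:2][CH2:7][C@:9](C)(CO)[CH2:3]1`. The acetyl member is `CC(=O)/[CH:2]=[N+:4](\C)[CH2-:3].C[C:9](CO)=[CH2:7]>>CC(=O)[C@H:2]1[N:4](C)[CH2:3][C@:9](C)(CO)[CH2:7]1`. Both start from the same alkene, `[CH2:7]=[C:9](C)CO`, with C7 as its bare methylene end and C9 carrying a methyl and a hydroxymethyl group. In the dipole, N4 is the middle atom and carries a methyl, and C3 is a methylene end in both members. The varied group sits on C2: hydrogen in one member, acetyl in the other. Nothing else differs. C2 itself gains a bond: the change stands directly on a reacting atom. C2-C7 forms, C3-C9 forms, C2-N4 and C7-C9 drop to single bonds, and a ring of five atoms closes with N4 in it.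

Open questions: what does an acetyl group on C2 do to the barrier? What happens to C2-C7, the bond on the changed atom, and to C3-C9 at the other end of the dipole? Where does the step end up?

The level is ωB97M-V/def2-TZVP//B3LYP-D3(BJ)/def2-SVP in the gas phase, the energies are given in electronic energy and a barrier is counted from the separated molecules, unless something else is named. For the barrier itself, from the hydrogen member to the acetyl member the barrier in electronic energy above the separated molecules at ωB97M-V/def2-TZVP//B3LYP-D3(BJ)/def2-SVP in the gas phase goes up by 5.3 kcal/mol, from 0.2 kcal/mol to 5.5 kcal/mol.

Now the two transition states, one bond at a time. C2-C7 is the bond to ask about at the start, sitting on the changed atom. C2-C7 at the transition state of the acetyl member, 2.44 Å, is shorter than that bond at the transition state of the hydrogen member, 2.52 Å. Then C3-C9, at the methylene end: C3-C9 at the transition state of the hydrogen member, 2.49 Å, is longer than that bond at the transition state of the acetyl member, 2.26 Å.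

How far have the two forming bonds come? The bond orders are of Wiberg's kind, in the IAO basis, at B3LYP-D3(BJ)/def2-SVP. The mean share of their change in bond order that the two forming bonds have made at the transition state of the acetyl member, 30%, is larger than that at the transition state of the hydrogen member, 22%. Next, bond against bond inside each member. In the hydrogen member, C2-C7 at the transition state of the hydrogen member, 2.52 Å, and C3-C9, 2.49 Å, are about the same, and at the transition state of the hydrogen member, C2-C7 and C3-C9 are about equally far along. In the acetyl member, C2-C7 at the transition state of the acetyl member, 2.44 Å, is longer than C3-C9, 2.26 Å.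

How evenly do the two bonds change? The synchronicity at the transition state of the acetyl member, 0.88, is smaller than that at the transition state of the hydrogen member, 0.99. As for the place of the saddle point on the path, the transition state is early in both members.

Where does the step end? The reaction energy in electronic energy between the separate, relaxed molecules of the two sides at ωB97M-V/def2-TZVP//B3LYP-D3(BJ)/def2-SVP in the gas phase for the acetyl member, -61.9 kcal/mol, is higher than that for the hydrogen member, -76.6 kcal/mol. Another look at the two barriers: the barrier in electronic energy above the separated molecules at B3LYP-D3(BJ)/def2-SVP in the gas phase for the acetyl member, 2.3 kcal/mol, is higher than that for the hydrogen member, -2.7 kcal/mol.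

Does the barrier go along with the C2-C7 distance at the transition state?

In this pair the lower barrier in electronic energy above the separated molecules at ωB97M-V/def2-TZVP//B3LYP-D3(BJ)/def2-SVP in the gas phase goes with the longer C2-C7 distance at the transition state.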